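What lay before the forecaster was the drawn reaction, the list of bonds that change, the level, the medium and what was asked, and no number of the calculation. The reaction as drawn is `C/[C:2](=[CH:5]/N)[NH:4][C:6](=O)O>>[H]/[N:4]=[C:2](\C)[CH:5](N)[C:6](=O)O`. In the reactant C6 is the carboxyl carbon bonded to N4, and N4 is bonded to C2. C2 carries the methyl group and is double-bonded to C5, and C5 carries the amino group. C6-C5 forms and N4-C6 breaks, while N4-C2 rises to a double bond and C2-C5 drops to a single bond. The reacting atoms form a ring of four atoms at the transition state.

The forecaster pictured the carboxyl carbon C6 migrating from N4 to C5. It reasoned that the lone pair of N4 and the amino group on C5 should push electron density onto C5, but it was probably mistaken about the amino group, which donates through the double bond to C2 instead. It thought that the shift should have some character of an intramolecular acyl transfer. A compact four-centre arrangement should be electronically disfavoured. The forecaster reasoned that the two nitrogen donors should give only partial help against that cost. Trading an amide-type bond for a carbon-carbon bond and an enamine for an imine should leave the energy roughly unchanged. The forecaster expected the transition state near the middle of the path for that reason. The forecaster pictured C6 roughly midway above the nitrogen-carbon-carbon triad and expected both partial bonds to be stretched. The forecaster reasoned that the longer equilibrium carbon-carbon distance and the continued hold of the nitrogen on the carboxyl group should leave C6-C5 a little longer than N4-C6.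

What follows is electronic energy at ωB97M-V/def2-TZVP on geometries from B3LYP-D3(BJ)/def2-SVP in the gas phase wherever nothing else is named, with each barrier counted from the minimum at the reactant end of the path. In the calculation, with the saddle point and the minima on both sides kept as optimised at B3LYP-D3(BJ)/def2-SVP, the barrier in electronic energy above the minimum at the reactant end of the path in the gas phase comes to 67.8 kcal/mol at B3LYP-D3(BJ)/def2-SVP, 68.9 kcal/mol at M06-2X/def2-TZVP and 66.7 kcal/mol at ωB97M-V/def2-TZVP. The blind forecast of 43.0 kcal/mol for the barrier in electronic energy above the minimum at the reactant end of the path at ωB97M-V/def2-TZVP//B3LYP-D3(BJ)/def2-SVP in the gas phase was 23.7 kcal/mol too low. The step itself comes with a 9.5 kcal/mol reaction energy in electronic energy between the minima at the two ends of the path at ωB97M-V/def2-TZVP//B3LYP-D3(BJ)/def2-SVP in the gas phase. At this level the step is more uphill than the forecaster's guess of a roughly unchanged energy. The computed saddle point has a single imaginary frequency of 541i cm-1. C6-C5 makes up 93% of the stretching of the two forming and breaking bonds in the imaginary mode, and N4-C6 makes up 7% of the stretching of the two forming and breaking bonds in the imaginary mode.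

Now the two bonds at the migrating carbon. On the side of C5, the path shows a C6-C5 distance of 1.52 Å at the product end of the path and a C6-C5 distance of 2.03 Å at the transition state. The forecast of 2.05 Å for C6-C5 was 0.02 Å too long, which counts as a hit. On the side of N4, it shows an N4-C6 distance of 1.37 Å at the reactant end of the path and an N4-C6 distance of 1.51 Å at the transition state. The forecast of 1.95 Å for N4-C6 was 0.44 Å too long.

For the electronic side of the step, by bond order is meant the Wiberg bond order in the IAO basis, by charge the IAO charge, at B3LYP-D3(BJ)/def2-SVP. The carbon that receives C6 has a charge of -0.05 e on C5 at the reactant end of the path and a charge of -0.19 e on C5 at the transition state. The nitrogen that releases it has a charge of -0.34 e on N4 at the reactant end of the path and a charge of -0.23 e on N4 at the transition state. Around the ring, the optimised structure has C6-C5 with a bond order of 0.45 and N4-C6 with a bond order of 0.83. The remaining two ring bonds have N4-C2 with a bond order of 1.54 and C2-C5 with a bond order of 1.15. C6-C5 has made 48% of its change in bond order, and N4-C6 has made 30% of its change in bond order. At the transition state, N4-C6 is less advanced than C6-C5, and along the path the bonds change in one stage. The calculation also assigns a synchronicity of 0.76 at the transition state. The two forming and breaking bonds have made 39% of their change in bond order on average at the transition state. The blind forecast that the transition state would be central does not hold: the saddle point is early.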